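`C[C@@H:7]1C[C:1](O)=[N:5][C:2]1=O`

Structures first, with a hydroxyl group on C1, a carbonyl oxygen on C2 and a methyl group on C7: `C[C@@H:7]1C[C:1](O)=[N:5][C:2]1=O>>C[C@@H:7]1C[C@:1]1(O)[N:5]=[C:2]=O`. By its class are meant the steps of two public data sets, computed anew, that share its pattern of bonds formed, broken and changed in order between the same elements.

The reactant is a five-membered ring made of C7, a methylene carbon, C1, N5 and C2, with N5 as its one nitrogen. C7 also carries one hydrogen and is a stereocentre as drawn, and the methylene carbon links it to C1. C1 is double-bonded to N5, and C2 sits between N5 and C7 as a ring carbonyl carbon. The methylene carbon carries two hydrogens, and none of its bonds changes in this step.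

Now the changes. C7-C1 forms and C7-C2 breaks. C2-N5 rises to a double bond, and C1-N5 drops to a single bond. The hydroxyl group, the methyl group and the carbonyl oxygen all stay on their atoms. At the saddle point the reacting atoms C7, C1, N5 and C2 form a ring of four atoms.

The product is a cyclopropane: the new three-membered ring consists of C7, C1 and the methylene carbon. C1 now bears the hydroxyl group and N5, and it is a new stereocentre as drawn. N5 and C2 are now part of an isocyanate group hanging off that ring, with C2 double-bonded to N5 and to its oxygen.

Both barriers are electronic energies in the gas phase, counted from the minimum at the reactant end of the path, on geometries from B3LYP-D3(BJ)/def2-SVP. This step's barrier is 73.0 kcal/mol at B3LYP/def2-SVP and 72.9 kcal/mol at B3LYP-D3(BJ)/def2-SVP: it moves by -0.1 kcal/mol. The class's own record, 135 steps computed alike: a median move of -0.6 kcal/mol, eight of ten from -1.4 kcal/mol to +0.3 kcal/mol: this step lies inside that span. The barrier at B3LYP/def2-SVP with the class's median added came within 0.9 kcal/mol of the barrier at B3LYP-D3(BJ)/def2-SVP in eight of ten or more of these steps: allow for as much on a next step of the class. For this step too the sum came within the allowance: 72.4 kcal/mol, 0.5 kcal/mol from its barrier at B3LYP-D3(BJ)/def2-SVP; taken as it is, the barrier at B3LYP/def2-SVP misses that at B3LYP-D3(BJ)/def2-SVP by 0.1 kcal/mol; this step is itself among the 135 steps counted.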